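`C[C:4](=[CH2:2])[O:7][CH2:5]/[CH:1]=[CH:8]/C1CCCC1`

A: Two bonds carry the change. C2-C8 forms and O7-C5 breaks. The reactant is `C[C:4](=[CH2:2])[O:7][CH2:5]/[CH:1]=[CH:8]/C1CCCC1`, the product `C[C:4]([CH2:2][C@H:8](C1CCCC1)[CH:1]=[CH2:5])=[O:7]`.

B: And the bonds in between?

A: Reading the drawn structures: C4-O7 rises to a double bond, and so does C5-C1. C2-C4 drops to a single bond, and C1-C8 drops to a single bond as well. C4 keeps its methyl group and becomes the carbonyl carbon. C8 keeps its cyclopentyl group and becomes a stereocentre.

B: So an enol ether oxygen, O7, gives up its allyl carbon C5, and the methylene end C2 takes hold of C8. What do the reacting atoms look like at the saddle point?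

A: There they form a ring of six atoms, C2, C4, O7, C5, C1 and C8, in the boat shape. The geometry was found at B3LYP-D3(BJ)/def2-SVP, in the gas phase.

B: Then the questions. How high is the barrier at the geometry's own level? What do the other levels make of the same structures? And where does the product lie?

A: A convention before any energy: barriers are counted from the reactant at its lowest located minimum; unless something else is named they are given in electronic energy, in the gas phase, at B3LYP-D3(BJ)/def2-SVP. For the climb to the boat saddle point the calculation finds a barrier in electronic energy above the reactant at its lowest located minimum at B3LYP-D3(BJ)/def2-SVP in the gas phase that comes to 29.2 kcal/mol. Across the step it gives a reaction energy of -17.6 kcal/mol in electronic energy between the separate, relaxed molecules of the two sides at B3LYP-D3(BJ)/def2-SVP in the gas phase.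

B: Now the single points.

A: The optimised structures are kept as they are, saddle point and minima alike. The next level returns a barrier in electronic energy above the reactant at its lowest located minimum at M06-2X/def2-TZVP//B3LYP-D3(BJ)/def2-SVP in the gas phase that comes to 37.0 kcal/mol.

B: What is the shift?

A: Set against B3LYP-D3(BJ)/def2-SVP, M06-2X/def2-TZVP//B3LYP-D3(BJ)/def2-SVP raises the barrier, counted from the reactant at its lowest located minimum, by 7.8 kcal/mol, both in electronic energy in the gas phase. For the two sides of the step the same level has a reaction energy of -15.3 kcal/mol in electronic energy between the separate, relaxed molecules of the two sides at M06-2X/def2-TZVP//B3LYP-D3(BJ)/def2-SVP in the gas phase.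

B: And the remaining level?

A: On the same structures it yields a barrier in electronic energy above the reactant at its lowest located minimum at PBE0-D3(BJ)/def2-TZVP//B3LYP-D3(BJ)/def2-SVP in the gas phase that comes to 32.1 kcal/mol. Its reaction energy comes as a reaction energy of -16.8 kcal/mol in electronic energy between the separate, relaxed molecules of the two sides at PBE0-D3(BJ)/def2-TZVP//B3LYP-D3(BJ)/def2-SVP in the gas phase.

B: And its shift against the geometry's own level?

A: Set against B3LYP-D3(BJ)/def2-SVP, PBE0-D3(BJ)/def2-TZVP//B3LYP-D3(BJ)/def2-SVP raises the barrier, counted from the reactant at its lowest located minimum, by 2.9 kcal/mol, both in electronic energy in the gas phase.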